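Take the nitrone `C/[N+:7]([O-:5])=[CH:3]/C1CC1` and the alkyne `CC(=O)[C:9]#[CH:2]`. On the nitrone, C3 carries a hydrogen and a cyclopropyl group, and N7 carries a methyl group. On the alkyne, C9 carries an acetyl group and C2 a hydrogen. The two give `CC(=O)[C:9]1=[CH:2][O:5][N:7](C)[C@@H:3]1C1CC1`. The step drawn here, read from left to right, is a 1,3-dipolar cycloaddition of a nitrone to an alkyne. In the nitrone, N7 bears the formal positive charge and O5 the formal negative one, and a double bond joins N7 to C3. The new bond C3-C9 forms between the nitrone carbon and the alkyne carbon with the acetyl group. The new bond O5-C2 forms between the nitrone oxygen and the alkyne carbon with the hydrogen. C3-N7 drops to a single bond, and the triple bond C9-C2 becomes a double bond. The product is drawn without formal charges, as a five-membered ring of C3, C9, C2, O5 and N7. Its C3 is a stereocentre, drawn in one configuration, and holds a hydrogen, the cyclopropyl group, N7 and C9. The geometries are those optimised in the gas phase, and a solvent model enters by single-point energies on them; the barriers told here are electronic energies, all at B3LYP-D3(BJ)/def2-SVP; barriers are heights above the separated molecules. For this step a barrier of 2.2 kcal/mol in the gas phase stands beside one of 6.4 kcal/mol in a conductor-like polarizable continuum model of acetonitrile: the change of medium shifts the barrier by +4.2 kcal/mol. In the class as counted, 473 steps, the median shift of the barrier is +3.8 kcal/mol; eight of ten lie between +2.3 kcal/mol and +5.1 kcal/mol; this step, itself counted, lies within that span. When a further step of the class is taken up, add 3.8 kcal/mol to its barrier in the gas phase to estimate the one in the conductor-like model of acetonitrile, plus or minus 1.5 kcal/mol, the farthest that the span runs from its median; the margin is as wide as the shift scatters in the class and says nothing of a model's accuracy. For the step at hand, 2.2 kcal/mol plus 3.8 kcal/mol gives 6.0 kcal/mol; computed in the conductor-like model of acetonitrile, the barrier is 6.4 kcal/mol; the two lie 0.4 kcal/mol apart, inside the margin; the barrier in the gas phase, left as it is, lies 4.2 kcal/mol from the value computed in the conductor-like model of acetonitrile.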